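What happens at each atom when this sulfine meets this alkene?

The ring of atoms in which the bonds change, at the saddle point of `CC(C)/[CH:1]=[S+:8]/[O-:5].C[C:2](C=O)=[CH2:6]>>CC(C)[C@H:1]1[S:8][O:5][C@:2](C)(C=O)[CH2:6]1`, has five members: C1, C6, C2, O5 and S8. The step drawn here, read from left to right, is a 1,3-dipolar cycloaddition of a sulfine (a thiocarbonyl oxide) to an alkene. This sulfine has two forms, and this step starts from the one with the larger group on carbon across from the oxygen; its barrier and reaction energy count from that form alone.

Let us take the two molecules in turn. The sulfine `CC(C)/[CH:1]=[S+:8]/[O-:5]` is a chain of three atoms: C1, S8 and O5. C1 bears an isopropyl group and a hydrogen and is doubly bonded to S8, which carries the formal positive charge. O5, at the other end of the chain, carries the formal negative charge. The alkene `[CH2:6]=[C:2](C)C=O` reacts through two carbons. C6 is its methylene end, and C2 bears a methyl group and a formyl group.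

Two bonds form: C1-C6 joins the sulfine's carbon to the methylene end, and O5-C2 joins the sulfine's oxygen to the substituted carbon. C1-S8 drops to a single bond, and C6-C2 drops to a single bond. The product `CC(C)[C@@H:1]1[CH2:6][C@@:2](C)(C=O)[O:5][S:8]1` is an uncharged ring of five atoms, with C1 and C2 drawn as stereocentres.

The two barriers are taken from the separated molecules; one level serves throughout, B3LYP-D3(BJ)/def2-SVP in the gas phase, for geometries and harmonic frequencies too; in this class two molecules meet at the saddle point. The zero-point energy is the vibrational energy left at absolute zero; the saddle point's share less the starting point's is added to the electronic barrier. The electronic barrier of this step, 3.9 kcal/mol, becomes 5.4 kcal/mol with zero-point energy: the correction amounts to +1.5 kcal/mol. Four in five of 491 counted steps of the class show a correction from +1.3 kcal/mol to +1.8 kcal/mol, median +1.5 kcal/mol; this step's correction lies inside that range. A margin of 0.3 kcal/mol around the electronic barrier plus 1.5 kcal/mol took in at least four in five of these steps: keep it for a further step. Here: 5.4 kcal/mol by the sum, 5.4 kcal/mol by the calculation: 0.0 kcal/mol apart, inside the margin. The def2-SVP basis is too small for the bonds of oxidised sulfur. With the geometries unchanged, a better level, ωB97M-V/def2-TZVP, gives this step an electronic barrier of 15.7 kcal/mol.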